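What the forecaster could see: the structures, the bonds that change, the level, the medium and what was asked. What it could not see: any number of the calculation. The step as drawn is `C[B:2](C)[O:6][C:8](c1ccc(Br)cc1)=[CH2:9].[CH2:4]=[O:7]>>C[B:2](C)[O:7][CH2:4][CH2:9][C:8](c1ccc(Br)cc1)=[O:6]`.

As drawn, from left to right, this step is an aldol addition of a boron enolate to an aldehyde over a ring of six in which boron passes from the enolate's oxygen to the aldehyde's.

Partner A is `[CH2:9]=[C:8]([O:6][B:2](C)C)c1ccc(Br)cc1`, which bears B2, O6, C8 and C9, and partner B is `[CH2:4]=[O:7]`, which bears C4 and O7. Reading the drawing: C8 carries the bromophenyl ring, is bonded to O6 and has a double bond to C9, and boron is bonded to O6 and to two methyl groups. C9-C4 forms and B2-O7 forms, while O6-B2 breaks. On the product side C8-O6 rises to a double bond, and C9-C8 and O7-C4 each drop to a single bond. The reacting atoms B2, O6, C8, C9, C4 and O7 form a ring of six atoms at the transition state.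

The forecaster judged partner B to be highly reactive, with no substituent to get in the way. It reasoned that the carbon-carbon bond should form cheaply, and that the transition state should sit on the reactant side. The forecaster expected the free energy cost to come mainly from bringing the two molecules together and freezing the chair. It guessed a figure for the barrier from that. The forecaster expected C9-C4 to be still long at the transition state. It reasoned that O6-B2 should be only slightly stretched because boron transfer should lag behind carbon-carbon bond formation. The forecaster concluded that the transition state would be early.

Now the calculation. Convention for everything below: barriers are counted from the separated molecules; unless something else is named they are given in free energy (harmonic, 1 atm), in the gas phase, at ωB97M-V/def2-TZVP//B3LYP-D3(BJ)/def2-SVP. For the whole step, the calculation reports a reaction energy in free energy (harmonic, 1 atm) between the separate, relaxed molecules of the two sides at ωB97M-V/def2-TZVP//B3LYP-D3(BJ)/def2-SVP in the gas phase that comes to -18.9 kcal/mol. The climb to the saddle point comes out as a barrier of 15.6 kcal/mol in free energy (harmonic, 1 atm) above the separated molecules at ωB97M-V/def2-TZVP//B3LYP-D3(BJ)/def2-SVP in the gas phase. The blind forecast of 16.0 kcal/mol for the barrier in free energy (harmonic, 1 atm) above the separated molecules at ωB97M-V/def2-TZVP//B3LYP-D3(BJ)/def2-SVP in the gas phase came out 0.4 kcal/mol too high, which counts as a hit.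

What does reaching that saddle point cost each partner? The electronic distortion energy of partner B at B3LYP-D3(BJ)/def2-SVP in the gas phase, 1.4 kcal/mol, is smaller than that of partner A, 20.8 kcal/mol. Set against those costs is an electronic interaction energy of -25.7 kcal/mol between the two distorted partners at the transition state at B3LYP-D3(BJ)/def2-SVP in the gas phase. Frontier orbitals next: the gap from the HOMO of partner A to the LUMO of partner B at B3LYP-D3(BJ)/def2-SVP, 5.1 eV, is smaller than the gap from the HOMO of partner B to the LUMO of partner A at B3LYP-D3(BJ)/def2-SVP, 6.0 eV.

Geometry of the saddle point now. The six atoms of the ring stand as a chair there. For the carbon-carbon bond, the path ends with C9-C4 measuring 1.52 Å at the product end of the path. The optimised saddle point has C9-C4 measuring 2.74 Å at the transition state. The forecast of 2.25 Å for C9-C4 came out 0.49 Å too short.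

The boron-oxygen bond of partner A starts out as O6-B2 measuring 1.38 Å at the reactant end of the path. The same bond at the saddle point shows O6-B2 measuring 1.47 Å at the transition state. The forecast of 1.47 Å for O6-B2 came out exactly right, which counts as a hit.

Boron's new partner O7 belongs in the same structure, and O6-B2 at the transition state, 1.47 Å, is shorter than B2-O7, 1.71 Å.

Now the electrons. The bond orders are of Wiberg's kind, in the IAO basis and the charges are IAO charges, at B3LYP-D3(BJ)/def2-SVP. The oxygen of partner B runs from -0.34 e on O7 at the reactant end of the path to -0.24 e on O7 at the transition state. The attacking carbon of partner A runs from -0.35 e on C9 at the reactant end of the path to -0.41 e on C9 at the transition state. Across the two molecules, partner A has taken up 0.20 e of charge at the transition state, and partner B has given up 0.20 e of charge at the transition state.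

Then the bonds themselves. The bond order of C9-C4 at the transition state, 0.11, is smaller than that of B2-O7, 0.53. How far has each bond come? C9-C4 stands at 11% of its change in bond order at the transition state, and B2-O7 stands at 41% of its change in bond order. For the bond that boron gives up, O6-B2 stands at 23% of its change in bond order. At the transition state, B2-O7 is further along than C9-C4. The forecaster's guess that boron transfer would lag behind carbon-carbon bond formation does not hold. The three forming and breaking bonds have made 25% of their change in bond order on average at the transition state. The blind forecast that the transition state would be early holds: this is an early transition state.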